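In the reactant `COC[C:5]#[N+:1][N-:8]/[C:3](OC)=[N:6]/C`, C5 carries a methoxymethyl group and is joined by a triple bond to N1, which bears the formal positive charge. N1 is bonded to N8, which bears the formal negative charge. N8 is bonded to C3, and C3 carries a methoxy group and a double bond to N6, whose other partner is a methyl group. The product is `COC[c:5]1[n:6](C)[c:3](OC)[n:8][n:1]1`. As drawn, from left to right, this step is a ring closure of an N-imidoyl nitrile imine to a 4H-1,2,4-triazole. The product bears no formal charges and contains a five-membered ring of two carbon atoms and three nitrogen atoms. The new bond is C5-N6, between the carbon that bears the methoxymethyl group and the nitrogen that bears the methyl group. No bond is gone from the drawing. C3-N6 drops to a single bond, and N8-C3 rises to a double bond. C5-N1, a triple bond in the reactant, is a double bond in the product. In the product, N6 has three partners: C5, C3 and its methyl carbon. N1 and N8 carry no substituent, and each is bonded within the ring alone. By reaction energy is meant the difference between the reactant and the product, each at its lowest located minimum; both levels are run on one set of geometries, from B3LYP-D3(BJ)/def2-SVP; all energies are electronic energies in the gas phase. This step's reaction energy is -52.0 kcal/mol at B3LYP/def2-SVP and -53.4 kcal/mol at B3LYP-D3(BJ)/def2-SVP: the reaction energy shifts by -1.4 kcal/mol. Among the 65 steps counted for this class, the shift has its median at -2.8 kcal/mol; -3.2 kcal/mol to -1.8 kcal/mol holds eight of ten; this step is among those counted and lies over that span. With a further step of this class in hand, take 2.8 kcal/mol off its reaction energy at B3LYP/def2-SVP to estimate the one at B3LYP-D3(BJ)/def2-SVP, allowing 1.0 kcal/mol, that span's farthest reach from its median; the margin is on the shift between the two levels alone, not on how accurate either level is. This step by the rule: -52.0 kcal/mol less 2.8 kcal/mol comes to -54.8 kcal/mol; the calculation at B3LYP-D3(BJ)/def2-SVP has -53.4 kcal/mol, 1.4 kcal/mol away, outside the margin; taken over unchanged, the value at B3LYP/def2-SVP would lie just as far, 1.4 kcal/mol, from the one at B3LYP-D3(BJ)/def2-SVP. For steps of this kind the more reliable ωB97M-V/def2-TZVP puts the reaction energy about 8 kcal/mol lower than B3LYP-D3(BJ)/def2-SVP does, which would make it about -61 kcal/mol for this step.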